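Notes on `CO[C@H:4]1[C:3](=O)[CH:1]=[C:9]1c1ccc(C#N)cc1>>CO/[CH:4]=[C:9](/c1ccc(C#N)cc1)[CH:1]=[C:3]=O`, groups straight off the drawing. C4 carries a methoxy group and one hydrogen, and it is the one stereocentre drawn. C3 is the ketone carbon, next to C4 on one side and next to C1 on the other. C1 carries one hydrogen. C9 carries a benzene ring with a cyano group para to the point of attachment, and C9 is joined to both C1 and C4. As drawn, from left to right, this step is an electrocyclic ring opening of a cyclobutenone to a vinylketene.

The reactant holds one four-membered carbocycle, with a ketone carbonyl and one ring double bond in it. Going round, the ring atoms run C4, C3, C1, C9 and back to C4, and the ring double bond lies between C1 and C9. C4 and C9 are neighbours, which puts the methoxy group and the benzene ring on adjacent ring atoms.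

One bond breaks: C3-C4, the single bond between the ketone carbon and the methoxy-bearing carbon. No new bond between two atoms forms here; the remaining changes are changes of order among the same ring atoms. C3-C1 rises to a double bond, C9-C4 rises to a double bond, and C1-C9 drops to a single bond. The bonds to the methoxy oxygen, the benzene ring, the cyano group and the carbonyl oxygen stay as drawn. The product `CO/[CH:4]=[C:9](\[CH:1]=[C:3]=O)c1ccc(C#N)cc1` is an open chain with a ketene end at C3 and an enol ether end at C4, and C4 is no longer a stereocentre.

The geometries come from B3LYP-D3(BJ)/def2-SVP; the barriers, electronic energies in the gas phase, count from the reactant at its lowest located minimum. From B3LYP-D3(BJ)/def2-SVP to ωB97M-V/def2-TZVP this step's barrier goes from 32.8 kcal/mol to 37.0 kcal/mol: by +4.2 kcal/mol. That move has a median of +3.4 kcal/mol in its class (578 steps computed alike) and runs from +2.4 kcal/mol to +4.4 kcal/mol in eight of ten: this step lies inside that span. For a next step of this class computed alike: add the class's median to the barrier at B3LYP-D3(BJ)/def2-SVP and allow for 1.0 kcal/mol: so near the sum came to the barrier at ωB97M-V/def2-TZVP in eight of ten or more of these steps. For this step too the sum came within the allowance: 36.2 kcal/mol, 0.8 kcal/mol from its barrier at ωB97M-V/def2-TZVP.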